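Which bonds have to be made and broken in `[CH2:4]=[S+:2][O-:5].C=CC(=O)[CH:1]=[CH2:8]>>C=CC(=O)[C@@H:1]1[CH2:4][S:2][O:5][CH2:8]1`, and what is each molecule on the two sides?

As drawn, from left to right, this step is a 1,3-dipolar cycloaddition of a sulfine (a thiocarbonyl oxide) to an alkene.

Two bonds form, C4-C1 and O5-C8, while C4-S2 drops to a single bond and C1-C8 drops to a single bond. In the sulfine, C4 is a methylene carbon doubly bonded to S2; S2 carries the positive formal charge and a single bond to O5, which carries the negative one. The other reactant is a ketone with a vinyl group on each side of its carbonyl carbon: C1 is the vinyl carbon bonded to that carbonyl carbon, and C8 is the terminal methylene of the same vinyl group. The product is a saturated five-membered ring of C1, C4, S2, O5 and C8, in which S2 and O5 carry no formal charge. C1 bears one hydrogen and the carbonyl group, whose other substituent is a vinyl group, and it is drawn as a stereocentre.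

By reaction energy is meant the difference between the separate, relaxed molecules of the two sides; electronic energies in the gas phase are used throughout; the two levels differ in how the energy is computed, not in the structures: the geometries are those of B3LYP-D3(BJ)/def2-SVP.

At B3LYP-D3(BJ)/def2-SVP this step's reaction energy is -43.7 kcal/mol; at ωB97M-V/def2-TZVP it is -34.9 kcal/mol; that is a shift of +8.8 kcal/mol.

For this class (512 counted steps), the shift has its median at +8.1 kcal/mol; +6.5 kcal/mol to +9.6 kcal/mol holds eight of ten; this step is among those counted and lies inside that span.

On a further step of the class, add 8.1 kcal/mol to its reaction energy at B3LYP-D3(BJ)/def2-SVP to estimate the one at ωB97M-V/def2-TZVP, give or take 1.6 kcal/mol, that span's farthest reach from its median; the margin tells how well the one level can stand in for the other in this class, not how accurate either is.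

Worked on this step, -43.7 kcal/mol plus 8.1 kcal/mol makes -35.6 kcal/mol, against -34.9 kcal/mol at ωB97M-V/def2-TZVP; the difference, 0.7 kcal/mol, is inside the margin.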